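`C[N+:6]([B-:3](F)(F)[CH2:8][C:4](c1ccc(Cl)cc1)=[CH2:1])=[CH2:9]>>C[N:6]([B:3](F)F)[CH2:9][CH2:1][C:4](c1ccc(Cl)cc1)=[CH2:8]`

`C[N+:6]([B-:3](F)(F)[CH2:8][C:4](c1ccco1)=[CH2:1])=[CH2:9]>>C[N:6]([B:3](F)F)[CH2:9][CH2:1][C:4](c1ccco1)=[CH2:8]`

Taken from left to right as drawn, each of the two reactions is a transfer of the allyl group from boron to the imine carbon within the adduct of an allylborane with an imine, over a ring of six, giving an aminoborane.

One swap separates the two: the 4-chlorophenyl member has a 4-chlorophenyl group where the 2-furyl member has a 2-furyl group. The bond changes are the same in both, so I note them once. Left-hand side of each: one molecule with a formal plus on N6 and a formal minus on B3. N6 is double-bonded to the methylene carbon C9 and single-bonded to B3. B3 carries two fluorines and the methylene carbon C8. C8 is bonded to C4, and C4 is double-bonded to the methylene carbon C1. Right-hand side of each: one molecule with no formal charges, an aminoborane. New there: C1-C9 forms, giving a two-carbon link from N6 to C4. Gone: C8-B3 breaks, which leaves B3 with three neighbours, N6 and its two fluorines. Two more drawn changes at C4: C4-C8 rises to a double bond and C1-C4 drops to a single bond. At the nitrogen, N6-C9 drops to a single bond. Where the swapped group sits: on C4, on both sides, so directly on an atom whose bonds change.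

Lower means more negative or less positive, and a lower member is named only where the two differ by more than 1.0 kcal/mol; one definition serves both members: right-hand side less left-hand side, taken between the reactant and the product, each at its lowest located minimum; only the kind of energy changes; level and medium stay B3LYP-D3(BJ)/def2-SVP and the gas phase; the four numbers rest on the structures optimised at B3LYP-D3(BJ)/def2-SVP, on which the harmonic frequencies are computed at the same level; zero-point correction means adding, for each molecule, the energy that its harmonic vibrations keep at absolute zero.

In electronic energy the 4-chlorophenyl member shows a reaction energy of -24.4 kcal/mol, the 2-furyl member one of -23.4 kcal/mol: a difference of 1.0 kcal/mol, too close to call.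

For the reaction energy in the zero-point-corrected energy the calculation returns -22.6 kcal/mol for the 4-chlorophenyl member and -21.5 kcal/mol for the 2-furyl member; the two differ by 1.1 kcal/mol, with the 4-chlorophenyl member the lower.

The 2-furyl member's reaction energy less the 4-chlorophenyl member's equals the energy of an exchange on paper, in which the 2-furyl member's reaction runs forwards and the 4-chlorophenyl member's backwards.

Between electronic energy and the zero-point-corrected energy the shifts in reaction energy are +1.8 kcal/mol for the 4-chlorophenyl member, +1.9 kcal/mol for the 2-furyl member: the difference goes from +1.0 kcal/mol to +1.1 kcal/mol, a change of 0.1 kcal/mol.

The count for this class covers 182 pairs built from 134 reactions: this change of the kind of energy shifts a reaction energy by 1.8 kcal/mol and the difference within a pair by 0.1 kcal/mol, median sizes; in eight pairs out of ten the difference changes by at most 0.2 kcal/mol; ranking is possible in electronic energy for 102 pairs: in the zero-point-corrected energy the ranking comes out the same in 97, opposite in none, too close to call in 5; this pair is one of the pairs counted for the class.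

Given a further pair from this class, take the difference as it stands in electronic energy and use that value in the zero-point-corrected energy: eight pairs out of ten stay within 0.2 kcal/mol; in 97 of the 102 ranked pairs the lower member stays the same; one reaction energy alone shifts by 1.8 kcal/mol in the median, at least double the 0.1 kcal/mol of a difference; the accuracy of the harmonic treatment is not what these counts test.

The rule, applied to this pair, misses by 0.1 kcal/mol, within the 0.2 kcal/mol allowed; the call is too close in electronic energy; in the zero-point-corrected energy the lower reaction energy belongs to the 4-chlorophenyl member.

How often such an estimate holds was counted on some computed cases of the class; for further cases it may hold less often.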